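In `O=c1o[cH:3][cH:1][cH:8][cH:7]1.FC(F)(F)c1cccc([CH:9]=[CH2:5])c1>>O=C1O[C@@H:3]2[CH:1]=[CH:8][C@H:7]1[C@@H:9](c1cccc(C(F)(F)F)c1)[CH2:5]2`, the ring oxygen sits on C3, the ring carbonyl carbon sits on C7, the aryl group sits on C9, and C5 is a methylene end. As drawn, from left to right, this step is a Diels-Alder reaction of a 2-pyrone with an alkene. The left-hand molecule is the pyrone, a ring of six atoms, five carbons and one oxygen, with a carbonyl group beside the ring oxygen. Reading round the ring from the ring oxygen, the carbons are C3, C1, C8 and C7, each with one hydrogen, and C7 is bonded to the carbonyl carbon. Written with localised bonds, C1-C3 and C7-C8 are double and C8-C1 is single. The right-hand molecule is a styrene: C9 and C5 are the two carbons of the vinyl group, C9 bears a benzene ring with a trifluoromethyl group meta to it, and C5 has two hydrogens. On the product side, C7-C9 forms and C3-C5 forms. C1-C3 drops to a single bond, C7-C8 drops to a single bond, and C9-C5 drops to a single bond. C8-C1 rises to a double bond. No bond is gone on the product side. The product is a bridged bicyclic lactone with C3 and C7 as bridgeheads, linked through the ring oxygen and the carbonyl carbon, through C1 and C8, and through C5 and C9. The aryl-bearing C9 is bonded to C7, and the methylene C5 is bonded to C3, which also bears the ring oxygen. C3, C7 and C9 are drawn as stereocentres. The geometries come from B3LYP-D3(BJ)/def2-SVP and stay the same at both levels; electronic energies in the gas phase are used throughout; reaction energies are differences between the separate, relaxed molecules of the two sides. For this step the calculation gives a reaction energy of -13.6 kcal/mol at B3LYP/def2-SVP and of -23.5 kcal/mol at B3LYP-D3(BJ)/def2-SVP; the shift is -9.9 kcal/mol. Within the class, over 317 counted steps, the shift has its median at -10.4 kcal/mol; -12.2 kcal/mol to -8.8 kcal/mol holds eight of ten; among those counted, this step lies inside that span. On a further step of the class, take 10.4 kcal/mol off its reaction energy at B3LYP/def2-SVP to estimate the one at B3LYP-D3(BJ)/def2-SVP, allowing 1.8 kcal/mol, that span's farthest reach from its median; that margin is on the change of level alone. This step by the rule: -13.6 kcal/mol less 10.4 kcal/mol comes to -24.0 kcal/mol, where B3LYP-D3(BJ)/def2-SVP gives -23.5 kcal/mol, 0.5 kcal/mol away, inside the margin.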